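How close can somebody come to the barrier and the transition state of this step from the structures alone?

Begin with what a forecaster had to go on: the structures, the bonds that change, the level, the medium and the question, and no number from any calculation. The step as drawn is `C[N+:4](=[CH2:2])[CH2-:7].CO/[CH:8]=[CH:1]/C>>CO[C@H:8]1[CH2:7][N:4](C)[CH2:2][C@@H:1]1C`. As drawn, from left to right, this step is a 1,3-dipolar cycloaddition of an azomethine ylide to an alkene. Partner A is `[CH2:2]=[N+:4]([CH2-:7])C`, which bears C2, N4 and C7, and partner B is `C/[CH:1]=[CH:8]/OC`, which bears C1 and C8. Read the drawing patiently. On the left, a methyl group sits on N4, which carries a formal positive charge and has a double bond to C2, while C7 carries a formal negative charge. On the right stands an alkene, with the methyl group on C1 and the methoxy group on C8. Two bonds form, C2-C1 and C7-C8, and a ring of five atoms closes through C2, N4, C7, C8 and C1. C2-N4 drops to a single bond, and C1-C8 drops to a single bond.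

Now follow the forecaster's reasoning. The forecaster reasoned that neither end of the ylide carried a stabilizing group, so its occupied frontier orbital should stand very high in energy. It thought the ylide should be a strong nucleophile. The forecaster judged the alkene to be electron rich as well, and it expected a poorly matched pairing with a low barrier all the same. It expected the methyl and methoxy groups to add some resistance and to lift that barrier a little above the one for an unsubstituted alkene. The forecaster reasoned that the oxygen pushed electron density toward C1 and left C8 as the better acceptor. It expected C7-C8 to be the shorter of the two forming bonds at the transition state and C2-C1 the longer. The forecaster reasoned that a low barrier and a strongly exothermic step should give an early transition state.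

Now we can go to the calculation, one item at a time. The level is ωB97M-V/def2-TZVP//B3LYP-D3(BJ)/def2-SVP in the gas phase, the energies are given in enthalpy and a barrier is counted from the complex of the two partners, unless something else is named. How high is the climb? The barrier in enthalpy above the complex of the two partners in the gas phase, always with the saddle point and the minima on both sides as optimised at B3LYP-D3(BJ)/def2-SVP, comes to 4.4 kcal/mol at B3LYP-D3(BJ)/def2-SVP, 5.9 kcal/mol at B3LYP/6-31G(d), 4.1 kcal/mol at PBE0-D3(BJ)/def2-TZVP, 7.3 kcal/mol at ωB97X-D/def2-TZVP and 6.0 kcal/mol at ωB97M-V/def2-TZVP. The blind forecast of 10.0 kcal/mol for the barrier in enthalpy above the complex of the two partners at ωB97M-V/def2-TZVP//B3LYP-D3(BJ)/def2-SVP in the gas phase came out 4.0 kcal/mol too high. The whole step comes with a reaction energy of -61.6 kcal/mol at ωB97M-V/def2-TZVP//B3LYP-D3(BJ)/def2-SVP in the gas phase, in enthalpy, between the minima at the two ends of the path.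

Next, look at the two forming bonds. The optimised structure has C2-C1 measuring 2.42 Å at the transition state, and the forecast of 2.40 Å for C2-C1 came out 0.02 Å too short, which counts as a hit. For the other new bond it has C7-C8 measuring 2.48 Å, and the forecast of 2.15 Å for C7-C8 came out 0.33 Å too short. Setting the two side by side, C2-C1 at the transition state, 2.42 Å, is shorter than C7-C8, 2.48 Å. The forecast that C7-C8 would be the shorter of the two does not hold. The structure at the saddle point has a single imaginary frequency of 342i cm-1. C2-C1 makes up 53% of the stretching of the two forming bonds in the imaginary mode, and C7-C8 makes up 47% of the stretching of the two forming bonds in the imaginary mode.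

What does it cost each partner to take up its shape at the saddle point? The electronic distortion energy of partner A at B3LYP-D3(BJ)/def2-SVP in the gas phase, 6.8 kcal/mol, is smaller than that of partner B, 8.2 kcal/mol. Between the partners the calculation finds an electronic interaction energy of -15.6 kcal/mol between the two distorted partners at the transition state at B3LYP-D3(BJ)/def2-SVP in the gas phase.

Now take the frontier orbitals of the two partners. The calculation places the HOMO of partner A at -4.2 eV at B3LYP-D3(BJ)/def2-SVP and the HOMO of partner B at -5.8 eV at B3LYP-D3(BJ)/def2-SVP. The gap from the HOMO of partner B to the LUMO of partner A at B3LYP-D3(BJ)/def2-SVP, 5.8 eV, is larger than the gap from the HOMO of partner A to the LUMO of partner B at B3LYP-D3(BJ)/def2-SVP, 5.1 eV.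

One last question remains: how far have the bonds come at the saddle point? By bond order is meant the Wiberg bond order in the IAO basis, by charge the IAO charge, at B3LYP-D3(BJ)/def2-SVP. Partner A has given up 0.08 e of charge at the transition state, and partner B has taken up 0.08 e of charge at the transition state. Along the path the bonds change in one stage. The two new bonds stand at a C2-C1 bond order of 0.27 at the transition state and a C7-C8 bond order of 0.26. On average the two forming bonds stand at 25% of their change in bond order. The blind forecast that the transition state would be early holds: the saddle point is early.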